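The question: which bonds change in the step `Clc1ccc([C@H:7]([O:5][CH:6]=[CH2:8])[CH:9]=[CH2:2])cc1>>Clc1ccc(/[CH:7]=[CH:9]/[CH2:2][CH2:8][CH:6]=[O:5])cc1`, and how high is its barrier?

At the transition state the reacting atoms form a ring of six atoms, C7, O5, C6, C8, C2 and C9, and the shape of this ring is a chair. In the reactant `[CH2:8]=[CH:6][O:5][C@H:7]([CH:9]=[CH2:2])c1ccc(Cl)cc1`, an allyl vinyl ether, these atoms are an open chain. C8 is a methylene end doubly bonded to C6, C6 is bonded to O5, O5 to C7, C7 to C9, and C9 is doubly bonded to C2, the other methylene end. C8 and C2 are the two ends of this chain and share no bond. C7 is a stereocentre: it also bears a hydrogen and a benzene ring with a chlorine para to C7, and none of the atoms of that benzene ring is a reacting atom.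

The step is a Claisen rearrangement. C8-C2 forms, joining the two methylene ends. O5-C7 breaks, cutting the chain at the ether oxygen. C6-O5 rises to a double bond, and C7-C9 rises to a double bond. C8-C6 drops to a single bond, and C9-C2 drops to a single bond. One bond thus forms and one breaks, and the other four change order in the same step.

The product `[O:5]=[CH:6][CH2:8][CH2:2]/[CH:9]=[CH:7]/c1ccc(Cl)cc1` is an open chain again and an isomer of the reactant. O5 is an ether oxygen between C6 and C7 in the reactant and a carbonyl oxygen on C6 in the product, so C6 is now an aldehyde carbon. C8 and C2 are neighbouring methylene groups, and C7-C9 is a trans double bond, with the stereocentre at C7 gone.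

Each number in a solvent rests on single points at the gas-phase geometries, in electronic energy at B3LYP-D3(BJ)/def2-SVP, and is set against the gas phase; the barrier is counted from the minimum at the reactant end of the path; up to 0.5 kcal/mol counts as about the same. For this rearrangement the calculation gives a barrier of 22.5 kcal/mol in the gas phase. Acetonitrile lowers the barrier by 1.8 kcal/mol in the conductor-like model and lowers it by 1.8 kcal/mol in SMD. Toluene lowers the barrier by 0.9 kcal/mol in the conductor-like model and lowers it by 1.1 kcal/mol in SMD. Acetonitrile leaves the barrier 0.9 kcal/mol below where toluene leaves it, both in the conductor-like model. By charge is meant the IAO charge. The labelled atoms are C7, O5, C6, C8, C2 and C9 of the chain as drawn: C8-C2 forms, O5-C7 breaks, C6-O5 and C7-C9 rise to double bonds, and C8-C6 and C9-C2 drop to single bonds. At the transition state the labelled atoms bear about as much charge, signs aside, as at the reactant end of the path. Of every 100 steps computed alike whose labelled atoms bear about as much charge, signs aside, at the transition state, acetonitrile in the conductor-like model lowers the barrier in 55, leaves it about the same in 33 and raises it in 12: this step is one of the 55 with the lower barrier; in SMD acetonitrile lowers this step's barrier.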